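What happens, bond by bond, in `Clc1cccc([C:6]2=[C:8](Cl)[CH2:1][C:2](=[O:4])[CH2:9]2)c1>>[O+:4]#[C-:2].Clc1cccc([C:6]([C:8](Cl)=[CH2:1])=[CH2:9])c1`, and how high is the barrier?

Let us begin with the groups around the atoms that react. C2 is a ketone carbon, double-bonded to O4, and it has a methylene group on each side, C1 and C9. C1 is joined to C8, which carries a chlorine atom. C9 is joined to C6, which carries a phenyl ring with a chlorine atom of its own in the meta position. C6 and C8 are joined by the double bond of the ring. Walk round that ring and you count five atoms: C2, C1, C8, C6, C9.

Now look at the right-hand side, where two molecules stand. One is carbon monoxide, `[C-:2]#[O+:4]`, and it holds only C2 and O4, so the ketone carbon has left the ring and taken its oxygen along. For that, C1-C2 breaks and C9-C2 breaks. C2-O4 rises to a triple bond, drawn with a formal plus charge on O4 and a formal minus charge on C2.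

The other molecule is the diene `[CH2:1]=[C:8](Cl)[C:6](=[CH2:9])c1cccc(Cl)c1`, an open chain of the four remaining ring carbons, in the sequence C1, C8, C6, C9. C1-C8 rises to a double bond, C6-C9 rises to a double bond, and C8-C6 drops to a single bond. C8 keeps its chlorine atom and C6 keeps its aryl group, so these two substituents sit on the inner carbons of the diene, while C1 and C9 become its methylene ends. Every bond that changes joins atoms already bonded in the ketone, and no new link forms between atoms that were apart. The drawing gives us these bonds; the height of the barrier takes a calculation.

Each number in a solvent rests on single points at the gas-phase geometries, in electronic energy at B3LYP-D3(BJ)/def2-SVP, and is set against the gas phase; the barrier is counted from the minimum at the reactant end of the path; up to 0.5 kcal/mol counts as about the same. For this step the calculation finds a barrier of 56.4 kcal/mol in the gas phase. In acetonitrile the conductor-like model raises the barrier by 1.7 kcal/mol and SMD raises it by 3.7 kcal/mol. In toluene the conductor-like model raises the barrier by 1.0 kcal/mol and SMD raises it by 3.2 kcal/mol. Of the two solvents in the conductor-like model, acetonitrile gives the higher barrier, by 0.7 kcal/mol. By charge is meant the IAO charge. The labelled atoms are the ring carbons C1, C2, C6, C8 and C9 and the oxygen O4, and at them C1-C2 and C9-C2 break, C1-C8 and C6-C9 rise to double bonds, C8-C6 drops to a single bond and C2-O4 rises to a triple bond. The labelled atoms bear 0.43 e less charge, whatever its sign, at the transition state than at the reactant end of the path. Take 100 steps computed alike whose labelled atoms bear over 0.10 e less charge, signs aside, at the transition state: acetonitrile in the conductor-like model lowers the barrier in 31 of them, leaves it about the same in 36 and raises it in 33; this step is among the 33 with the higher barrier; in SMD acetonitrile raises this step's barrier.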